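`FC(F)[C:4](=[CH2:6])[N-:9][N+:8]#[C:7]c1ccccc1>>FC(F)[C:4]1=[N:9][N:8]=[C:7](c2ccccc2)[CH2:6]1`

`c1ccc([C:7]#[N+:8][N-:9][C:4](C2CC2)=[CH2:6])cc1>>c1ccc([C:7]2=[N:8][N:9]=[C:4](C3CC3)[CH2:6]2)cc1`

Taken from left to right as drawn, the one reaction is a 1,5-electrocyclisation of an N-vinyl nitrile imine and so is the other.

Both reactions have the same chain of five atoms, C6, C4, N9, N8 and C7, and the same phenyl ring on C7. On the left-hand side of each, that chain is open: a methylene end, C6, is doubly bonded to C4, N9 carries a formal negative charge, N8 a formal positive charge, and C7 is triply bonded to N8. The right-hand side of each is an uncharged five-membered ring with two adjacent nitrogen atoms. The one new bond of the drawing is C7-C6, a single bond between the two ends of the chain. No bond is gone between any pair of atoms. Three drawn bonds differ in multiplicity between the two sides: C4-C6 drops to a single bond, N9-C4 rises to a double bond, and C7-N8, triple on the left, is double on the right. The difluoromethyl member carries a difluoromethyl group on C4, and the cyclopropyl member a cyclopropyl group on that atom. On both sides of each reaction, this group stands directly on C4, an atom whose bonds change, and next to C6 and N9, the neighbours of C4.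

The reaction energies compared come from the single level B3LYP-D3(BJ)/def2-SVP, for the gas phase; the structures of reactants and products were optimised once, at B3LYP-D3(BJ)/def2-SVP, and their harmonic frequencies come from that level too; reaction energies are ranked with their signs, the more negative being the lower, and not ranked at 1.0 kcal/mol or less apart; one definition serves both members: right-hand side less left-hand side, taken between the reactant and the product, each at its lowest located minimum; in the free energies the temperature is 298.15 K and each molecule is an ideal gas at 1 atm.

In electronic energy the difluoromethyl member shows a reaction energy of -38.7 kcal/mol, the cyclopropyl member one of -40.4 kcal/mol: the cyclopropyl member is lower in reaction energy by 1.7 kcal/mol.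

In free energy, -35.1 kcal/mol is computed as the reaction energy of the difluoromethyl member, -37.2 kcal/mol as that of the cyclopropyl member; the difference comes to 2.1 kcal/mol, and the lower value belongs to the cyclopropyl member.

Subtracting the difluoromethyl member's reaction energy from the cyclopropyl member's gives the energy of a formal exchange: the cyclopropyl member's reaction forwards, the difluoromethyl member's backwards.

From electronic energy to free energy, +3.6 kcal/mol is the shift of the difluoromethyl member's reaction energy and +3.2 kcal/mol that of the cyclopropyl member's; that takes the difference from -1.7 kcal/mol to -2.1 kcal/mol: a change of 0.4 kcal/mol.

From 59 reactions of this class 86 pairs were formed and counted: the median sizes are 3.6 kcal/mol for the shift of a reaction energy and 0.3 kcal/mol for the change of a difference; in eight pairs out of ten the change stays at 0.7 kcal/mol or less; ranking is possible in electronic energy for 54 pairs: in free energy the ranking comes out the same in 49, opposite in none, too close to call in 5; this pair is part of that count.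

For a pair of the class that was not counted, the difference in electronic energy is kept as the estimate in free energy, with 0.7 kcal/mol either way covering eight cases out of ten; the ranking is kept in 49 of 54 ranked pairs; one reaction energy alone shifts by 3.6 kcal/mol in the median, at least double the 0.3 kcal/mol of a difference; agreement between the two settings is counted; the accuracy of the harmonic treatment is a separate matter.

In this pair the difference changes by 0.4 kcal/mol, within the rule's 0.7 kcal/mol; the ranking is the same both times: the cyclopropyl member lies lower in electronic energy and in free energy.

How often such an estimate holds was counted on some computed cases of the class; for further cases it may hold less often.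

With the geometries unchanged, a better level, ωB97M-V/def2-TZVP, gives electronic reaction energies of -50.5 kcal/mol for the difluoromethyl member and -51.6 kcal/mol for the cyclopropyl member.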